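Note to self, the bonds to track in `[H]/[N:9]=[CH:5]/[C:1](C)(C#C)[C:3](C)=O>>C#C/[C:1](C)=[CH:5]\[NH:9][C:3](C)=O`: N9-C3 has to form and C3-C1 has to break. C1-C5 rises to a double bond and N9-C5 drops to a single bond.

Reading the drawing slowly: the acetyl group starts on C1, a carbon that also carries a methyl group, an ethynyl group and C5. That makes four carbon neighbours for C1 in the reactant and three in the product. N9 starts with two neighbours, C5 and its hydrogen, and ends with three, C3 being the new one. The hydrogen on N9 stays on N9, the hydrogen on C5 stays on C5, and C3 keeps its methyl group and its oxygen throughout. The ethynyl group is drawn unchanged on both sides. So the piece that travels is the acetyl group, from carbon to nitrogen, across C5.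

The saddle point and the minima on both sides were optimised at B3LYP-D3(BJ)/def2-SVP, and every other level below is a single point on those geometries. Neither molecule as drawn holds a ring. At the saddle point the reacting atoms form a ring of four atoms: N9, C5, C1 and C3.

A barrier in a paper is always a barrier at some level, so here are my open questions. How high is the barrier for this shift? How far does that number differ from one level to the next? And what becomes of the reaction energy across the same levels?

One convention for all the numbers: unless something else is named, an energy here is an electronic energy at B3LYP-D3(BJ)/def2-SVP in the gas phase, and a barrier is counted from the minimum at the reactant end of the path. For the shift of the acetyl group, the calculation starts with a barrier in electronic energy above the minimum at the reactant end of the path at B3LYP-D3(BJ)/def2-SVP in the gas phase that comes to 43.5 kcal/mol. Next in line comes a barrier in electronic energy above the minimum at the reactant end of the path at B3LYP/def2-SVP//B3LYP-D3(BJ)/def2-SVP in the gas phase that comes to 43.4 kcal/mol. Then, with another functional and another basis set, there is a barrier in electronic energy above the minimum at the reactant end of the path at M06-2X/def2-TZVP//B3LYP-D3(BJ)/def2-SVP in the gas phase that comes to 49.6 kcal/mol. The remaining level brings a barrier in electronic energy above the minimum at the reactant end of the path at ωB97M-V/def2-TZVP//B3LYP-D3(BJ)/def2-SVP in the gas phase that comes to 50.4 kcal/mol.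

Now the other end of the path, with the acetyl group on nitrogen. Taking the levels in the same order, the step comes with a -25.4 kcal/mol reaction energy in electronic energy between the minima at the two ends of the path at B3LYP-D3(BJ)/def2-SVP in the gas phase. Next stands a -28.1 kcal/mol reaction energy in electronic energy between the minima at the two ends of the path at B3LYP/def2-SVP//B3LYP-D3(BJ)/def2-SVP in the gas phase. Then there is a -22.2 kcal/mol reaction energy in electronic energy between the minima at the two ends of the path at M06-2X/def2-TZVP//B3LYP-D3(BJ)/def2-SVP in the gas phase. The remaining level brings a -19.7 kcal/mol reaction energy in electronic energy between the minima at the two ends of the path at ωB97M-V/def2-TZVP//B3LYP-D3(BJ)/def2-SVP in the gas phase.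

Last, the shifts of the barrier against the level of the geometry, again in this order. At B3LYP-D3(BJ)/def2-SVP, in electronic energy, the D3(BJ) dispersion term moves the barrier, counted from the minimum at the reactant end of the path, by 0.1 kcal/mol, which counts as about the same. Next, going from B3LYP-D3(BJ)/def2-SVP to M06-2X/def2-TZVP//B3LYP-D3(BJ)/def2-SVP, in electronic energy in the gas phase, raises the barrier, counted from the minimum at the reactant end of the path, by 6.1 kcal/mol. And finally, going from B3LYP-D3(BJ)/def2-SVP to ωB97M-V/def2-TZVP//B3LYP-D3(BJ)/def2-SVP, in electronic energy in the gas phase, raises the barrier, counted from the minimum at the reactant end of the path, by 6.8 kcal/mol.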